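The drawing comes first: `N1([CH2:2]c2ccccc2)CC(OC(C)(C)C1)(C)C.c1cccc2c1C([N:1]([O:5])C2=O)=O>>CC1(C)CN(CC(O1)(C)C)[CH:2]c1ccccc1.[OH:5][N:1]1C(c2c(C1=O)cccc2)=O`.

The forecaster thought the C2-H2 bond should be unusually weak. It reasoned that the radical left on C2 would be doubly stabilised, by the phenyl ring and by the lone pair of the neighbouring nitrogen. It also reasoned that the new bond to O5 should be fairly strong because the two carbonyl groups would make the oxyl radical electrophilic. The forecaster concluded that the step should be close to thermoneutral or mildly exothermic.

A polar match was expected to help as well: the electron-rich amine carbon should donate charge toward the electron-poor oxyl and lower the barrier. The forecaster judged that the ring oxygen would reduce the donor power of the nitrogen somewhat. It reasoned that little entropy would be lost with the two partners side by side. It also reasoned that losing the zero-point energy of the carbon-hydrogen stretch would trim the barrier further. From these points the forecaster inferred a figure for the free-energy barrier.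

For the geometry, the forecaster pictured a nearly symmetric transition state. It reasoned that H2-O5 should be the shorter of the two distances because an oxygen-hydrogen bond would naturally be shorter than a carbon-hydrogen bond. It guessed a length for each of them.

As drawn, the step is a hydrogen atom transfer to the phthalimide N-oxyl radical.

Both geometries and energies were computed with the neural network potential OrbMol v2. The potential approximates ωB97M-V with def2-TZVPD. A small network taught on similar steps at the potential's target DFT level corrected each electronic energy. Barriers are counted from the complex of the two partners, as gas-phase free energy (1 atm, 298 K, Grimme's treatment of low modes).

The barrier comes next. The calculation shows a 14.3 kcal/mol barrier, and the blind guess of 9.5 kcal/mol for the barrier came out 4.8 kcal/mol too low. The energy balance of the step is a reaction energy of -1.4 kcal/mol from start to end of the path, the products lying together as one complex. The barrier is counted from a single conformer and arrangement of the partners, and a lower one may exist.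

Now the geometry, beginning with the bond beside the radical oxygen. N1-O5 shows N1-O5 measuring 1.25 Å in the path's first minimum, an N1-O5 distance of 1.32 Å in the transition structure and an N1-O5 distance of 1.36 Å at the product end of the path.

On the oxygen side of H2, the new bond shows an H2-O5 length of 0.98 Å at the path's product end. The saddle point has H2-O5 at 1.35 Å at the saddle, and the forecast of 1.23 Å for H2-O5 lay 0.12 Å too short.

On the carbon side, the bond that breaks shows C2-H2 at 1.10 Å at the reactant end of the path. The computed saddle point has C2-H2 at 1.25 Å at the saddle point, and the forecast of 1.28 Å for C2-H2 ended up 0.03 Å too long. The correction enters the electronic energy only, and the thermal terms are the potential's own.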